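Which groups sit on or next to the reacting atoms in `Fc1ccccc1[C:8](=[O:7])/[CH:1]=[C:5](/C(F)(F)F)[O:6][SiH3:3]>>Fc1ccccc1/[C:8]([O:7][SiH3:3])=[CH:1]/[C:5](C(F)(F)F)=[O:6]`? You find a silyl group, a trifluoromethyl group and a fluorinated phenyl ring, all attached to the chain of atoms that runs from O6 to O7. The step drawn here, read from left to right, is a 1,5-shift of a silyl group between the two oxygens of a silyl enol ether of a 1,3-dicarbonyl compound.

Walk along that chain in the reactant, and start at the silyl end. Si3 carries three hydrogens and one oxygen, O6. O6 is bonded to C5, and C5 also bears the trifluoromethyl group. A double bond joins C5 to C1, and C1 carries one hydrogen. A single bond joins C1 to C8, the carbonyl carbon, and O7 is its carbonyl oxygen. What else does C8 bear? It bears the phenyl ring, whose fluorine stands ortho to C8.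

Which bonds must change? The O6-Si3 bond breaks and the O7-Si3 bond forms, and these are the two bonds that break or form as drawn. The other four change their order. C5-O6 rises to a double bond, and C8-C1 rises to a double bond. O7-C8 drops to a single bond, and C1-C5 drops to a single bond.

What is new in the product? Si3 now bears O7, and C8 is the silyl enol ether carbon that keeps the phenyl ring. C5 is now a carbonyl carbon, and it keeps the trifluoromethyl group.

Electronic energies in the gas phase, barriers from the reactant at its lowest located minimum; both levels on geometries from B3LYP-D3(BJ)/def2-SVP. At M06-2X/def2-TZVP this step's barrier is 7.6 kcal/mol, at ωB97M-V/def2-TZVP 6.7 kcal/mol: a move by -0.9 kcal/mol. Its class, 96 steps computed alike, has a median of -1.3 kcal/mol for that change, with eight of ten from -1.8 kcal/mol to -0.6 kcal/mol: this step lies inside that span. Add the class's median to a barrier at M06-2X/def2-TZVP: in eight of ten or more of these steps the sum lay within 0.7 kcal/mol of the barrier at ωB97M-V/def2-TZVP; on a next step of the class allow for as much. On this step itself 7.6 kcal/mol with the median added gives 6.3 kcal/mol, 0.4 kcal/mol from the 6.7 kcal/mol at ωB97M-V/def2-TZVP: within that allowance; taken as it is, the barrier at M06-2X/def2-TZVP misses that at ωB97M-V/def2-TZVP by 0.9 kcal/mol; this step is one of the 96 steps counted.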